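I start with the drawing: `CC/[N+:6]([O-:7])=[CH:5]/c1ccccc1.CS[C:2]#[CH:4]>>CC[N:6]1[O:7][C:2](SC)=[CH:4][C@H:5]1c1ccccc1`. C5 carries a phenyl group and one hydrogen. N6 carries an ethyl group and is bonded to O7. On the other molecule, C2 carries a methylthio group. C4 is the terminal carbon, with one hydrogen.

The step drawn here, read from left to right, is a 1,3-dipolar cycloaddition of a nitrone to an alkyne.

I commit to the bond changes. Two bonds must form: C5-C4 and O7-C2. C5-N6 drops to a single bond. C4-C2 drops to a double bond. The product is a five-membered ring.

What would the structures alone suggest about the energies? The forecaster reasoned that the phenyl group would stabilise the nitrone and raise the barrier. It judged that the alkyne would be mildly polarised. It assumed that the gas phase would offer no solvent assistance. For the far end of the step, it reasoned that two pi bonds would give way to two new sigma bonds, so the step should release energy. It thought that the lost conjugation with the phenyl group would temper that release.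

Now I need a number for the climb. What follows is electronic energy at ωB97M-V/def2-TZVP on geometries from B3LYP-D3(BJ)/def2-SVP in the gas phase, with each barrier counted from the separated molecules, wherever nothing else is named. The calculation finds a barrier that comes to 15.8 kcal/mol above the separated molecules, in electronic energy at ωB97M-V/def2-TZVP//B3LYP-D3(BJ)/def2-SVP in the gas phase. The blind forecast of 17.0 kcal/mol for the barrier in electronic energy above the separated molecules at ωB97M-V/def2-TZVP//B3LYP-D3(BJ)/def2-SVP in the gas phase lies 1.2 kcal/mol over the calculated value and counts as a hit.

Next I walk through the kinds of energy, one at a time. Zero-point energy comes in, and I get a barrier that comes to 16.7 kcal/mol above the separated molecules, in electronic energy with zero-point energy at ωB97M-V/def2-TZVP//B3LYP-D3(BJ)/def2-SVP in the gas phase. The enthalpy of activation is the heat content of the saddle point minus that of the separated molecules, with zero-point and thermal terms included. Enthalpy gives a barrier that comes to 16.2 kcal/mol above the separated molecules, in enthalpy at ωB97M-V/def2-TZVP//B3LYP-D3(BJ)/def2-SVP in the gas phase. Free energy gives a barrier that comes to 29.4 kcal/mol above the separated molecules, in free energy (harmonic, 1 atm) at ωB97M-V/def2-TZVP//B3LYP-D3(BJ)/def2-SVP in the gas phase. Another standard state gives a barrier that comes to 27.5 kcal/mol above the separated molecules, in free energy (harmonic, 1 M) at ωB97M-V/def2-TZVP//B3LYP-D3(BJ)/def2-SVP in the gas phase. Treating the low modes differently, I get a barrier that comes to 30.3 kcal/mol above the separated molecules, in free energy (low modes after Grimme, 1 atm) at ωB97M-V/def2-TZVP//B3LYP-D3(BJ)/def2-SVP in the gas phase. The same treatment at the other standard state gives a barrier that comes to 28.4 kcal/mol above the separated molecules, in free energy (low modes after Grimme, 1 M) at ωB97M-V/def2-TZVP//B3LYP-D3(BJ)/def2-SVP in the gas phase.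

Now I hold the geometries still and change the method. With the saddle point and the minima on both sides kept as optimised at B3LYP-D3(BJ)/def2-SVP, the barrier in electronic energy above the separated molecules in the gas phase comes to 10.4 kcal/mol at B3LYP-D3(BJ)/def2-SVP, 15.6 kcal/mol at B3LYP-D3(BJ)/def2-TZVP, 15.1 kcal/mol at M06-2X/6-311+G(d,p), 18.3 kcal/mol at ωB97X-D/def2-TZVP and 15.8 kcal/mol at ωB97M-V/def2-TZVP. I want each shift on its own. From B3LYP-D3(BJ)/def2-SVP to B3LYP-D3(BJ)/def2-TZVP//B3LYP-D3(BJ)/def2-SVP the barrier, counted from the separated molecules, rises by 5.2 kcal/mol; both barriers are in electronic energy in the gas phase. Next, from B3LYP-D3(BJ)/def2-SVP to M06-2X/6-311+G(d,p)//B3LYP-D3(BJ)/def2-SVP the barrier, counted from the separated molecules, rises by 4.7 kcal/mol; both barriers are in electronic energy in the gas phase. Then, from B3LYP-D3(BJ)/def2-SVP to ωB97X-D/def2-TZVP//B3LYP-D3(BJ)/def2-SVP the barrier, counted from the separated molecules, rises by 7.9 kcal/mol; both barriers are in electronic energy in the gas phase.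

Solvent comes last. The barrier, counted from the separated molecules, rises by 3.8 kcal/mol on the way from the gas phase into a conductor-like polarizable continuum model of acetonitrile, at B3LYP-D3(BJ)/def2-SVP, in electronic energy. With the second model, the barrier, counted from the separated molecules, rises by 2.9 kcal/mol on the way from the gas phase into the SMD (solvation model based on density) continuum model of acetonitrile, at B3LYP-D3(BJ)/def2-SVP, in electronic energy. Two more shifts remain. The barrier, counted from the separated molecules, rises by 2.1 kcal/mol on the way from the gas phase into a conductor-like polarizable continuum model of toluene, at B3LYP-D3(BJ)/def2-SVP, in electronic energy. Then, the barrier, counted from the separated molecules, rises by 1.8 kcal/mol on the way from the gas phase into the SMD (solvation model based on density) continuum model of toluene, at B3LYP-D3(BJ)/def2-SVP, in electronic energy.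

Where does the step lead? The step ends with a reaction energy of -38.5 kcal/mol between the minima at the two ends of the path, in electronic energy at ωB97M-V/def2-TZVP//B3LYP-D3(BJ)/def2-SVP in the gas phase. The geometry's own method gives a reaction energy of -32.3 kcal/mol between the minima at the two ends of the path, in electronic energy at B3LYP-D3(BJ)/def2-SVP in the gas phase. I also note a reaction energy of -46.3 kcal/mol between the separate, relaxed molecules of the two sides, in electronic energy at ωB97M-V/def2-TZVP//B3LYP-D3(BJ)/def2-SVP in the gas phase. The blind forecast of -40.0 kcal/mol for the reaction energy in electronic energy between the separate, relaxed molecules of the two sides at ωB97M-V/def2-TZVP//B3LYP-D3(BJ)/def2-SVP in the gas phase lies 6.3 kcal/mol over the calculated value.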